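`C1CCC(CC[S@@H+:2][SiH2-:1])C1`

The bonds to watch are the two around H2 in `C1CCC(CC[S@@H+:2][SiH2-:1])C1>>C1CCC(CC[S:2][SiH3:1])C1`: Si1-H2 forms and S2-H2 breaks. The step drawn here, read from left to right, is a shift of a hydrogen from sulfur to silicon in the Lewis adduct of a silylene with a single thiol molecule, the second half of the insertion into the S-H bond, computed in the gas phase.

Take the drawing from left to right. On the left, S2 carries a formal plus charge and three bonds, to a chain carbon, to Si1 and to H2, while Si1 carries a formal minus charge and two hydrogens of its own. On the right, the formal charges are gone, S2 has two bonds and Si1 has three hydrogens. S2 and Si1 are joined on both sides, and the five-membered carbon ring with its two-carbon chain stays as it is at the other end. So H2 has to cross from S2 to Si1, its direct neighbour.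

How high is the pass for that crossing? How much of the answer depends on the kind of energy quoted, and how much on the method that prices the same structures?

What follows is electronic energy at ωB97M-V/def2-TZVP on geometries from B3LYP-D3(BJ)/def2-SVP in the gas phase, with each barrier counted from the reactant at its lowest located minimum, wherever nothing else is named. In the calculation, the crossing of H2 faces a 19.2 kcal/mol barrier at ωB97M-V/def2-TZVP//B3LYP-D3(BJ)/def2-SVP in the gas phase, in electronic energy, above the reactant at its lowest located minimum.

Now the kinds of energy, one at a time. With zero-point energy counted in, the same saddle point has a 17.1 kcal/mol barrier at ωB97M-V/def2-TZVP//B3LYP-D3(BJ)/def2-SVP in the gas phase, in electronic energy with zero-point energy, above the reactant at its lowest located minimum.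

The enthalpy of activation is the heat needed at constant pressure to take the reactant up to the saddle point. For this crossing the calculation arrives at a 16.9 kcal/mol barrier at ωB97M-V/def2-TZVP//B3LYP-D3(BJ)/def2-SVP in the gas phase, in enthalpy, above the reactant at its lowest located minimum.

Free energy comes next, and its harmonic form gives a 17.5 kcal/mol barrier at ωB97M-V/def2-TZVP//B3LYP-D3(BJ)/def2-SVP in the gas phase, in free energy (harmonic, 1 atm), above the reactant at its lowest located minimum. A separate treatment of the low modes gives a 17.4 kcal/mol barrier at ωB97M-V/def2-TZVP//B3LYP-D3(BJ)/def2-SVP in the gas phase, in free energy (low modes after Grimme, 1 atm), above the reactant at its lowest located minimum.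

The standard state is the remaining choice. Taken as molar, the harmonic route comes to a 17.5 kcal/mol barrier at ωB97M-V/def2-TZVP//B3LYP-D3(BJ)/def2-SVP in the gas phase, in free energy (harmonic, 1 M), above the reactant at its lowest located minimum. The route with the low modes treated apart comes to a 17.4 kcal/mol barrier at ωB97M-V/def2-TZVP//B3LYP-D3(BJ)/def2-SVP in the gas phase, in free energy (low modes after Grimme, 1 M), above the reactant at its lowest located minimum.

The same change of kind can also be followed on the method that made the geometries: the barrier, counted from the reactant at its lowest located minimum, falls by 1.7 kcal/mol when free energy (harmonic, 1 M) takes the place of electronic energy at B3LYP-D3(BJ)/def2-SVP in the gas phase.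

Next the structures stay put and only the method that prices them changes. Keeping the structures of the saddle point and of the minima on both sides as B3LYP-D3(BJ)/def2-SVP gave them, the barrier in electronic energy above the reactant at its lowest located minimum in the gas phase is 15.4 kcal/mol at B3LYP-D3(BJ)/def2-SVP, 16.5 kcal/mol at B3LYP-D3(BJ)/def2-TZVP, 19.2 kcal/mol at M06-2X/6-31G(d) and 19.2 kcal/mol at ωB97M-V/def2-TZVP.

Two direct comparisons come out of that row. For the first of them, set against B3LYP-D3(BJ)/def2-SVP, B3LYP-D3(BJ)/def2-TZVP//B3LYP-D3(BJ)/def2-SVP raises the barrier, counted from the reactant at its lowest located minimum, by 1.1 kcal/mol; both barriers are in electronic energy in the gas phase. For the second, set against B3LYP-D3(BJ)/def2-SVP, M06-2X/6-31G(d)//B3LYP-D3(BJ)/def2-SVP raises the barrier, counted from the reactant at its lowest located minimum, by 3.8 kcal/mol; both barriers are in electronic energy in the gas phase.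

Past the saddle point, S2 has lost its hydrogen and Si1 has its third one, with both formal charges gone. The step shows a reaction energy of -45.0 kcal/mol at ωB97M-V/def2-TZVP//B3LYP-D3(BJ)/def2-SVP in the gas phase, in electronic energy, between the minima at the two ends of the path. The path ends with a reaction energy of -43.5 kcal/mol at B3LYP-D3(BJ)/def2-SVP in the gas phase, in electronic energy, between the minima at the two ends of the path.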